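`O=S(=O)(c1ccccc1)[CH:4]=[N+:2]=[N-:5].CO[C:3]#[CH:9]>>CO[C:3]1=[CH:9][C@H:4](S(=O)(=O)c2ccccc2)[N:2]=[N:5]1`

`COC(=O)[CH:4]=[N+:2]=[N-:5].CO[C:3]#[CH:9]>>COC(=O)[C@H:4]1[N:2]=[N:5][C:3](OC)=[CH:9]1`

Read from left to right, both reactions drawn here are of one class: each is a 1,3-dipolar cycloaddition of a diazo compound to an alkyne.

Both reactions share one alkyne and one diazo unit. The alkyne carries a methoxy group on C3 and a hydrogen on C9, and a triple bond joins C9 and C3. The diazo unit is the chain C4, N2, N5: C4 bears a hydrogen and is double-bonded to N2, N2 carries a formal positive charge, and the terminal N5 carries a formal negative charge. In the phenylsulfonyl member and the methoxycarbonyl member alike, two bonds form, C4-C9 and N5-C3, and no bond breaks. C4-N2 drops to a single bond, and C9-C3 is a double bond in the drawn product. Each product is a neutral ring of five atoms, running C3, C9, C4, N2, N5 and closed by the bond between N5 and C3, with a nitrogen-nitrogen double bond. The methoxy group stays on C3, and C9 keeps its hydrogen. One group is changed, the substituent on C4. In the phenylsulfonyl member, C4 is bonded to the sulfur of a sulfonyl group that also bears a phenyl ring. In the methoxycarbonyl member, C4 is bonded to the carbonyl carbon of a methyl ester. The changed group therefore sits directly on a reacting atom, and C4 in each product is a ring carbon with four single bonds: to N2, C9, a hydrogen and that group.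

The barriers are told at B3LYP-D3(BJ)/def2-SVP, in the gas phase, all of them; the two barriers have one kind of zero: the separated molecules; gaps of 1.0 kcal/mol or less are left uncalled; the geometries come from B3LYP-D3(BJ)/def2-SVP for both kinds of energy, the harmonic frequencies from the same level; a free energy here means 298.15 K and an ideal gas at 1 atm for every molecule; the free energy, unlike the electronic energy, counts that two separate molecules give up free motion to reach one saddle point.

In electronic energy, the phenylsulfonyl member has a barrier of 11.8 kcal/mol and the methoxycarbonyl member one of 15.7 kcal/mol; the phenylsulfonyl member's is the lower by 3.9 kcal/mol.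

The phenylsulfonyl member's barrier stands at 25.3 kcal/mol and the methoxycarbonyl member's at 28.4 kcal/mol in free energy; between the two lies a gap of 3.1 kcal/mol, the phenylsulfonyl member being the lower.

From electronic energy to free energy the phenylsulfonyl member's barrier moves by +13.5 kcal/mol and the methoxycarbonyl member's by +12.7 kcal/mol; the gap, the methoxycarbonyl member's barrier less the phenylsulfonyl member's, goes from +3.9 kcal/mol to +3.1 kcal/mol: a move of 0.8 kcal/mol.

Over 327 counted pairs, made of 313 reactions of this class, barriers move by 12.8 kcal/mol in the median, gaps by 0.6 kcal/mol, each taken without its sign; in eight of ten pairs the gap moves by 1.1 kcal/mol at most; where the gap is called in electronic energy, in 226 pairs, the order holds in free energy in 196, turns in none and is too close to call in 30; the count holds this pair too.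

If a further pair of this class is in question, take the gap in electronic energy as the estimate of the gap in free energy, usually to within 1.1 kcal/mol; a single barrier is another matter: its median move, 12.8 kcal/mol, is at least twice the gap's, 0.6 kcal/mol; none of these numbers says how accurate the harmonic treatment is.

For this pair the gap's move is 0.8 kcal/mol: within the 1.1 kcal/mol of eight in ten; and the order stands: the lower barrier is the phenylsulfonyl member's in electronic energy and in free energy.

How often such an estimate holds was counted on some computed cases of the class; for further cases it may hold less often.

On the same geometries the more reliable ωB97M-V/def2-TZVP gives electronic barriers of 18.9 kcal/mol for the phenylsulfonyl member and 18.9 kcal/mol for the methoxycarbonyl member. By those values the two barriers are too close to rank. In free energy, by the same corrections as above, they become 32.4 kcal/mol for the phenylsulfonyl member and 31.6 kcal/mol for the methoxycarbonyl member, so there the two barriers are too close to rank.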